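`[CH3:3][OH:9].C/[N:4]=[CH:7]/c1ccc(Cl)cc1`

I start with the groups. C3 bears O9 and otherwise only hydrogens. O9 bears H9. C7 bears a chlorophenyl ring and one hydrogen. N4 bears a methyl group and is double-bonded to C7. Now the whole step as drawn: `[CH3:3][OH:9].C/[N:4]=[CH:7]/c1ccc(Cl)cc1>>[CH2:3]=[O:9].C[NH:4][CH2:7]c1ccc(Cl)cc1`.

The step drawn here, read from left to right, is an uncatalysed transfer of two hydrogens from an alcohol to an imine.

I commit to the bonds. H3-C3 breaks and H3-C7 forms. O9-H9 breaks and H9-N4 forms. C3-O9 rises to a double bond. C7-N4 drops to a single bond.

What should this cost? The forecaster reasoned that a hydride-type transfer from a saturated carbon would be costly with no metal or acid helping. The forecaster reasoned that the transition state would demand two breaking and two forming bonds to hydrogen at once. It expected the chlorophenyl ring and the methyl group to offer small relief.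

And the overall balance? The forecaster reasoned that the two halves would nearly cancel. It expected the cost of making the carbonyl to be slightly exceeded by the gain from saturating the imine.

Now I fix my convention: energies are given in electronic energy at ωB97M-V/def2-TZVP//B3LYP-D3(BJ)/def2-SVP in the gas phase, unless something else is named, and a barrier is counted from the separated molecules. The calculation gives a barrier of 31.6 kcal/mol in electronic energy above the separated molecules at ωB97M-V/def2-TZVP//B3LYP-D3(BJ)/def2-SVP in the gas phase. The blind forecast of 38.0 kcal/mol for the barrier in electronic energy above the separated molecules at ωB97M-V/def2-TZVP//B3LYP-D3(BJ)/def2-SVP in the gas phase lies 6.4 kcal/mol over the calculated value.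

That is one number for one saddle point. I go through the kinds of energy in turn. The vibrations enter with a barrier of 30.3 kcal/mol in electronic energy with zero-point energy above the separated molecules at ωB97M-V/def2-TZVP//B3LYP-D3(BJ)/def2-SVP in the gas phase. Next on my list stands a barrier of 29.3 kcal/mol in enthalpy above the separated molecules at ωB97M-V/def2-TZVP//B3LYP-D3(BJ)/def2-SVP in the gas phase. The saddle point then carries a barrier of 41.7 kcal/mol in free energy (harmonic, 1 atm) above the separated molecules at ωB97M-V/def2-TZVP//B3LYP-D3(BJ)/def2-SVP in the gas phase. Treating the low modes another way, I note a barrier of 42.4 kcal/mol in free energy (low modes after Grimme, 1 atm) above the separated molecules at ωB97M-V/def2-TZVP//B3LYP-D3(BJ)/def2-SVP in the gas phase.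

The standard state says at what pressure or concentration each molecule is counted: for a gas a fixed pressure, for a dissolved species a fixed molar concentration.

Changing that reference, I have a barrier of 39.8 kcal/mol in free energy (harmonic, 1 M) above the separated molecules at ωB97M-V/def2-TZVP//B3LYP-D3(BJ)/def2-SVP in the gas phase. Its partner with the other low modes is a barrier of 40.5 kcal/mol in free energy (low modes after Grimme, 1 M) above the separated molecules at ωB97M-V/def2-TZVP//B3LYP-D3(BJ)/def2-SVP in the gas phase.

Now I keep the geometries and change the method. The barrier in electronic energy above the separated molecules in the gas phase, always with the saddle point and the minima on both sides as optimised at B3LYP-D3(BJ)/def2-SVP, comes to 21.3 kcal/mol at B3LYP-D3(BJ)/def2-SVP, 20.3 kcal/mol at PBE0-D3(BJ)/def2-SVP, 25.6 kcal/mol at ωB97X-D/def2-SVP and 31.6 kcal/mol at ωB97M-V/def2-TZVP. I check each shift against the geometry's own level. In electronic energy in the gas phase, the change from B3LYP-D3(BJ)/def2-SVP to PBE0-D3(BJ)/def2-SVP//B3LYP-D3(BJ)/def2-SVP moves the barrier, counted from the separated molecules, by 1.0 kcal/mol, which counts as about the same. In electronic energy in the gas phase, the change from B3LYP-D3(BJ)/def2-SVP to ωB97X-D/def2-SVP//B3LYP-D3(BJ)/def2-SVP raises the barrier, counted from the separated molecules, by 4.3 kcal/mol.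

The continuum models come last on my list. Going from the gas phase to a conductor-like polarizable continuum model of acetonitrile at B3LYP-D3(BJ)/def2-SVP, in electronic energy, moves the barrier, counted from the separated molecules, by 0.7 kcal/mol, which counts as about the same, and going from the gas phase to the SMD (solvation model based on density) continuum model of acetonitrile at B3LYP-D3(BJ)/def2-SVP, in electronic energy, moves the barrier, counted from the separated molecules, by 0.3 kcal/mol, which counts as about the same. Going from the gas phase to a conductor-like polarizable continuum model of toluene at B3LYP-D3(BJ)/def2-SVP, in electronic energy, moves the barrier, counted from the separated molecules, by 0.5 kcal/mol, which counts as about the same, and going from the gas phase to the SMD (solvation model based on density) continuum model of toluene at B3LYP-D3(BJ)/def2-SVP, in electronic energy, moves the barrier, counted from the separated molecules, by 0.2 kcal/mol, which counts as about the same.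

Where does the step lead? I note a reaction energy in electronic energy between the minima at the two ends of the path at B3LYP-D3(BJ)/def2-SVP in the gas phase that comes to 8.7 kcal/mol. I also take a reaction energy in electronic energy between the minima at the two ends of the path at ωB97M-V/def2-TZVP//B3LYP-D3(BJ)/def2-SVP in the gas phase that comes to 5.5 kcal/mol. My last entry is a reaction energy in electronic energy between the separate, relaxed molecules of the two sides at ωB97M-V/def2-TZVP//B3LYP-D3(BJ)/def2-SVP in the gas phase that comes to 3.2 kcal/mol. The blind forecast of -3.0 kcal/mol for the reaction energy in electronic energy between the separate, relaxed molecules of the two sides at ωB97M-V/def2-TZVP//B3LYP-D3(BJ)/def2-SVP in the gas phase lies 6.2 kcal/mol under the calculated value.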